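A: The forecaster could see the structures and the bonds that change, but no number of the calculation. This is the step it had in front of it: `[cH:4]1[c:1](NS(c2cc3c(OCCO3)cc2)(=O)=O)cc2C[C@@H](C)N(S(C)(=O)=O)c2[cH:6]1.F[C:8](F)F>>O1c2ccc(cc2OCC1)S(=O)(N[C:1]1[C@H:4]([CH:6]C2N([C@@H](CC=2C=1)C)S(C)(=O)=O)[C:8](F)(F)F)=O`.

B: What can be read off the drawing?

A: The substrate has a six-membered aromatic ring fused to a five-membered ring, and the nitrogen of that smaller ring bears a sulfonyl group. C1 carries the sulfonamide nitrogen, and C4 carries one hydrogen and lies between C1 and C6. In the product C4 is bonded to C8 and keeps its hydrogen, and C4-C8 is the one bond that forms.

A: What happens here is an attack of a small carbon radical at a ring carbon of a six-membered aromatic ring.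

B: What did the forecaster make of the two partners?

A: It reasoned that the trifluoromethyl radical was strongly electrophilic and pyramidal, and that it was close to the geometry needed in the adduct. The forecaster thought the ring fairly electron-rich despite the two sulfonyl groups. It reasoned that attack at C4 would place spin on C1 and on the ring carbon bearing the methylene group, and that both sites would be stabilised.

B: And the height of the barrier?

A: The forecaster expected polar charge transfer from ring to radical to reduce it. Long-range attraction between the radical and the large substrate should reduce it further. The forecaster expected the barrier to stay positive rather than submerged.

B: And the geometry at the saddle point?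

A: The forecaster expected an early transition state with a long forming bond. It pictured C4 as only slightly pyramidalised.

B: Then to the calculation. What about the ring bonds at C4?

A: The substrate shows C1-C4 measuring 1.39 Å at the reactant end and C4-C6 at 1.39 Å at the path's reactant end. Then come C1-C4 at 1.42 Å at the saddle point and C4-C6 at 1.41 Å at the transition state. Then come C1-C4 at 1.51 Å at the path's product end and C4-C6 at 1.50 Å at the end of the path.

B: And the new bond?

A: The computation finds a C4-C8 length of 1.54 Å at the product end of the path, beside C4-C8 of length 2.23 Å at the saddle. The forecast of 2.32 Å for C4-C8 turned out 0.09 Å too long.

B: Now the energies.

A: The zero is the separated molecules, in gas-phase electronic energy. The source of the energies and structures is the neural network potential OrbMol v2.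

B: How does the step come out overall?

A: The calculation arrives at a reaction energy that comes to -24.5 kcal/mol between the separated, relaxed molecules of both sides.

B: And the climb to the saddle point?

A: The step needs a barrier of 3.3 kcal/mol. The blind forecast of 3.0 kcal/mol for the barrier turned out 0.3 kcal/mol too low. A single starting conformer stands behind the barrier. The potential was fitted to ωB97M-V with def2-TZVPD. A shift fitted to DFT on similar steps raised the energy of the separated reactants by four tenths of a kcal/mol.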